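To the forecaster, the two imines looked like the two halves of one cyclic hydrogen transfer. It pictured the methyl imine giving up a methyl hydrogen and offering its methylene carbon, and it thought that the aldimine would take the new carbon-carbon bond at carbon and the hydrogen at nitrogen.

Which molecule is which? In the names used from here on, partner A is `[H]/[N:5]=[CH:8]/C`, which bears N5 and C8, and partner B is `[CH2:6]=[N:1][CH3:9]`, which bears N1, C6, H9 and C9. The reaction as drawn is `[H]/[N:5]=[CH:8]/C.[CH3:9][N:1]=[CH2:6]>>C[CH:8]([NH2:5])[CH2:6][N:1]=[CH2:9]`. C8-C6 forms, N5-H9 forms and C9-H9 breaks. The six atoms H9, C9, N1, C6, C8 and N5 make up the ring of the transition state.

How high would the climb be? The forecaster reasoned that a hydrogen must be pulled off a plain methyl group while two double bonds are rearranged. It thought that no charge would help to pay for this. The forecaster judged the aldimine carbon a weak electrophile, and it thought that the methyl group on that carbon would make the accepting orbital harder to reach. Against this the forecaster argued that the nitrogen should take a hydrogen readily. From these thoughts the forecaster inferred its value for the barrier.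

Where would the hydrogen sit? The forecaster expected both of its bonds to be stretched to roughly alike lengths. It expected the bond to carbon to be the longer one, since it thought of nitrogen as the smaller and more electronegative atom. It also reasoned, mistakenly, that an energy release in the step would pull the hydrogen slightly toward nitrogen; by the Hammond postulate, an energy release points to an earlier transition state, with the hydrogen less fully transferred.

Where on the way would the saddle point lie? The forecaster expected it midway between the two ends.

Now the geometry. The calculation gives 2.35 Å for C8-C6 and 1.24 Å for N5-H9 and 1.44 Å for C9-H9 at the transition state. For reference, the breaking bond starts from a C9-H9 distance of 1.10 Å at the reactant end of the path, and the new bond to nitrogen ends at an N5-H9 distance of 1.02 Å at the product end of the path.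

How far have the bonds changed? A convention comes with this question: by bond order is meant the Wiberg bond order in the IAO basis, by charge the IAO charge, at B3LYP-D3(BJ)/def2-SVP. On that scale C8-C6 has made 31% of its change in bond order at the transition state, and N5-H9 has made 56% of its change in bond order. For the breaking bond, C9-H9 has made 60% of its change in bond order. Over the set, the three forming and breaking bonds have made 49% of their change in bond order on average.

What does the climb cost? For the energies, the level is M06-2X/def2-TZVP//B3LYP-D3(BJ)/def2-SVP in the gas phase and the energies are given in electronic energy, unless something else is named; a barrier is counted from the separated molecules. The calculation gives a barrier of 31.5 kcal/mol in electronic energy above the separated molecules at M06-2X/def2-TZVP//B3LYP-D3(BJ)/def2-SVP in the gas phase. Split between the two molecules, the 6.3 kcal/mol of electronic energy to distort partner A, the 37.7 kcal/mol of electronic energy to distort partner B and the electronic interaction energy of -19.6 kcal/mol between them add up to the barrier of 24.4 kcal/mol in electronic energy above the separated molecules at B3LYP-D3(BJ)/def2-SVP in the gas phase.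

The verdicts come item by item. On the barrier: the blind forecast of 34.0 kcal/mol for the barrier in electronic energy above the separated molecules at M06-2X/def2-TZVP//B3LYP-D3(BJ)/def2-SVP in the gas phase came out 2.5 kcal/mol too high.

On the new bond to nitrogen: the blind forecast of 1.32 Å for N5-H9 at the transition state came out 0.08 Å too long, which counts as a hit.

On the breaking bond to carbon: the forecast of 1.38 Å for C9-H9 came out 0.06 Å too short, which counts as a hit.

On the place of the saddle point: the blind forecast that the transition state would be central holds: this is a central transition state.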